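`C[C:9]1=[CH:8][C@H:10]2[C:11](=O)[O:7][C@@H:1]1[CH:5]=[C:6]2C(F)(F)F>>C[c:9]1[cH:8][cH:10][c:6](C(F)(F)F)[cH:5][cH:1]1.O=[C:11]=[O:7]`

`C[C:9]1=[CH:8][C@@H:10]2[C:11](=O)[O:7][C@H:1]1[CH:5]=[C:6]2c1cccs1>>C[c:9]1[cH:8][cH:10][c:6](-c2cccs2)[cH:5][cH:1]1.O=[C:11]=[O:7]`

The two reactions shown share their class: either one, taken from left to right as drawn, is a retro-Diels-Alder loss of carbon dioxide from the bicyclic adduct of a 2-pyrone and an alkyne.

One group separates the two drawings: the trifluoromethyl member has a trifluoromethyl group on C6, and the 2-thienyl member has a 2-thienyl group on that same carbon. The left-hand side of each reaction holds one bicyclic lactone. Its bridgehead carbons are C10 and C1, and three two-atom bridges join them: C8 and C9, with a double bond between them and a methyl group on C9; C6 and C5, also with a double bond between them; and the ester bridge of C11 and O7, with C11 bonded to C10 and O7 bonded to C1. The right-hand side holds two molecules: a benzene ring made of C1, C5, C6, C10, C8 and C9, and carbon dioxide, made of C11, O7 and the carbonyl oxygen. Two bonds are gone on that side, C10-C11 and C1-O7. O7-C11 rises to a double bond. C10-C8, C10-C6, C9-C1 and C1-C5, drawn single on the left, gain double-bond character in the benzene ring. On the left, the changed group sits next to a broken bond: C6 is bonded to C10, one end of C10-C11. On the right, it stands on the benzene ring, next to C10 and across the ring from C9.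

At neither level is a structure relaxed again: reactants and products stand as optimised at B3LYP-D3(BJ)/def2-SVP; which member has the lower, that is the more negative, reaction energy is said only for differences above 1.0 kcal/mol; for both members the reaction energy is taken between the separate, relaxed molecules of the two sides, right-hand side less left-hand side; only the level changes; the reaction energies stay electronic and in the gas phase.

For the reaction energy at B3LYP/def2-SVP the calculation returns -52.5 kcal/mol for the trifluoromethyl member and -49.7 kcal/mol for the 2-thienyl member; the trifluoromethyl member's reaction energy is the lower of the two, by 2.8 kcal/mol.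

At B3LYP-D3(BJ)/def2-SVP the reaction energy of the trifluoromethyl member is -47.0 kcal/mol and that of the 2-thienyl member -44.1 kcal/mol: the trifluoromethyl member is lower in reaction energy by 2.9 kcal/mol.

Subtracting the trifluoromethyl member's reaction energy from the 2-thienyl member's gives the energy of a formal exchange: the 2-thienyl member's reaction forwards, the trifluoromethyl member's backwards.

Between B3LYP/def2-SVP and B3LYP-D3(BJ)/def2-SVP the shifts in reaction energy are +5.5 kcal/mol for the trifluoromethyl member, +5.6 kcal/mol for the 2-thienyl member; with its sign, the difference is +2.8 kcal/mol before and +2.9 kcal/mol after the change, 0.1 kcal/mol apart.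

For this class the count runs over 329 pairs, which draw on 247 reactions: the median sizes are 5.8 kcal/mol for the shift of a reaction energy and 0.2 kcal/mol for the change of a difference; in eight pairs out of ten the change stays at 0.4 kcal/mol or less; a lower member can be named at B3LYP/def2-SVP in 251 pairs: at B3LYP-D3(BJ)/def2-SVP the same member is lower in 239, the other in none, and the call is too close in 12; this pair is one of the pairs counted for the class.

For one more pair from the class, estimate the difference at B3LYP-D3(BJ)/def2-SVP by the one at B3LYP/def2-SVP; eight times out of ten the two lie within 0.4 kcal/mol; the lower member stays the lower in 239 of 251 pairs that can be ranked; for a single reaction energy the median shift is 5.8 kcal/mol: at least twice a difference's 0.2 kcal/mol; the accuracy of either level is not what these counts test.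

Carried over unchanged, this pair's difference would be off by 0.1 kcal/mol, within the 0.4 kcal/mol allowed; the trifluoromethyl member stays the lower member, at B3LYP/def2-SVP and at B3LYP-D3(BJ)/def2-SVP.

How often such an estimate holds was counted on some computed cases of the class; for further cases it may hold less often.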